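Start with what the forecaster had in front of it: the structures, the bonds that change, the level and the medium. What could it not see? It saw no energy, no distance and no bond order from the calculation. You are in the same seat now, so look at the step as drawn: `CN1[CH2:6][C:1](OC(F)(F)F)=[C:9](C)[CH2:3]1>>Cn1[cH:6][c:1](OC(F)(F)F)[c:9](C)[cH:3]1.[H][H]`. As drawn, from left to right, this step is a loss of dihydrogen from a five-membered ring (a 1,4-elimination across the ring).

What can you read off the drawing? The ring has five atoms: the nitrogen, C6, C1, C9 and C3. The nitrogen carries a methyl group and sits between the two saturated carbons, C6 and C3. C6 holds H6 and C3 holds H3. C1 bears the trifluoromethoxy group, C9 bears a methyl group, and the double bond of the reactant joins these two carbons. On the right you find a pyrrole ring and a hydrogen molecule. Two bonds break, H6-C6 and C3-H3, and one forms, H6-H3.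

How high should the barrier be? The forecaster reasoned that two strong carbon-hydrogen bonds would have to stretch substantially before the bond between the hydrogens was well formed. It thought that the nitrogen beside both reacting carbons would weaken those bonds somewhat. It judged that the trifluoromethoxy group and the ring methyl group were too remote to shift the barrier by much. It inferred a figure for the barrier from these arguments.

What about the geometry? It guessed a length for H6-H3 and a length for H6-C6 at the transition state. The forecaster reasoned that a large driving force should pull the transition state toward the reactant. It also reasoned that the need to stretch two bonds should keep it near the middle. The forecaster concluded that the transition state would be central.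

Now turn to the calculation, and begin with the carbon-hydrogen bonds. The path starts with an H6-C6 distance of 1.12 Å at the reactant end of the path and a C3-H3 distance of 1.12 Å. What do you find at the saddle point? The optimised structure has an H6-C6 distance of 1.51 Å at the transition state; the forecast of 1.52 Å for H6-C6 is 0.01 Å longer than the calculated value and counts as a hit. H6-C6 at the transition state, 1.51 Å, and C3-H3, 1.51 Å, are about the same.

Next look at the bond between the hydrogens. The saddle point has an H6-H3 distance of 1.11 Å at the transition state. The forecast of 1.02 Å for H6-H3 is 0.09 Å shorter than the calculated value and counts as a hit. The finished molecule shows an H6-H3 distance of 0.76 Å at the product end of the path.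

Which motion carries the system over the top? The saddle point has a single imaginary frequency of 1627i cm-1. Within that motion, of the stretching of the three forming and breaking bonds in the imaginary mode, H6-H3 makes up 58%.

How far have the bonds come, then? Bond orders are Wiberg bond orders in the IAO basis and charges are IAO charges, at B3LYP-D3(BJ)/def2-SVP. The calculation has H6-H3 with a bond order of 0.41 at the transition state, H6-C6 with a bond order of 0.47 and C3-H3 with a bond order of 0.47. Inside the ring, the computed values are C6-C1 with a bond order of 1.18, C9-C3 with a bond order of 1.18 and C1-C9 with a bond order of 1.57.

And the two departing hydrogens? The path starts with 0.10 e on H6 at the reactant end of the path and 0.10 e on H3. The saddle point carries -0.02 e on H6 at the transition state and -0.02 e on H3.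

Put these on one scale. H6-H3 has covered 41% of the way to its product bond order, and H6-C6 has covered 49% of the way to its product bond order. The three forming and breaking bonds have made 46% of their change in bond order on average. The blind forecast that the transition state would be central holds: this is a central transition state.

That leaves the energies. Energies are given in electronic energy at ωB97M-V/def2-TZVP//B3LYP-D3(BJ)/def2-SVP in the gas phase, unless something else is named, and a barrier is counted from the reactant at its lowest located minimum. Between the two sides of the equation, the calculation places a 9.3 kcal/mol reaction energy in electronic energy between the separate, relaxed molecules of the two sides at ωB97M-V/def2-TZVP//B3LYP-D3(BJ)/def2-SVP in the gas phase. In electronic energy at this level the step is uphill, so the forecaster's guess of a large driving force does not hold. And the climb itself? Across the methods, the barrier in electronic energy above the reactant at its lowest located minimum in the gas phase, always with the saddle point and the minima on both sides as optimised at B3LYP-D3(BJ)/def2-SVP, comes to 47.6 kcal/mol at B3LYP-D3(BJ)/def2-SVP, 50.5 kcal/mol at B3LYP-D3(BJ)/6-31G(d), 48.3 kcal/mol at B3LYP-D3(BJ)/def2-TZVP, 50.9 kcal/mol at ωB97X-D/def2-SVP and 50.0 kcal/mol at ωB97M-V/def2-TZVP. The blind forecast of 41.0 kcal/mol for the barrier in electronic energy above the reactant at its lowest located minimum at ωB97M-V/def2-TZVP//B3LYP-D3(BJ)/def2-SVP in the gas phase lies 9.0 kcal/mol under the calculated value.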